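`CO[C:4]1=[CH:6][CH:2]=[CH:8]C1.N#C/[CH:5]=[CH:9]\C#N>>CO[C@:4]12C[C@H:8]([CH:2]=[CH:6]1)[C@@H:9](C#N)[C@H:5]2C#N`

`C[C:4]1=[CH:6][CH:2]=[CH:8]C1.N#C/[CH:5]=[CH:9]\C#N>>C[C@:4]12C[C@H:8]([CH:2]=[CH:6]1)[C@@H:9](C#N)[C@H:5]2C#N`

The two reactions drawn here belong to one class: read from left to right, each is a Diels-Alder reaction.

What stays the same in both reactions is the dienophile, maleonitrile, an alkene whose carbons C5 and C9 each carry one cyano group, the two cyano groups standing cis across the C5-C9 double bond. The methoxy member and the methyl member also share the skeleton of the diene, a cyclopentadiene ring: C4 is double-bonded to C6, C6 is singly bonded to C2, C2 is double-bonded to C8, and an unlabelled ring methylene links C8 to C4. In each reaction two bonds form, C4-C5 and C8-C9, and no bond breaks. C4-C6 drops to a single bond, C2-C8 drops to a single bond, C5-C9 drops to a single bond, and C6-C2 rises to a double bond. The one group that is changed sits on C4: a methoxy group, bonded through its oxygen, in the methoxy member, and a methyl group in the methyl member. C4 gains a bond, so the group stands directly on a reacting atom. Each product is a bicyclic norbornene: the six-membered ring of C4, C5, C9, C8, C2 and C6 is bridged by the methylene between C4 and C8, and the changed group stands on the bridgehead C4.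

One set of geometries, from B3LYP-D3(BJ)/def2-SVP, serves both levels; all barriers here are electronic energies in the gas phase; a gap is called only where it is larger than 1.0 kcal/mol; a barrier means, for both members, the height above the separated molecules. Each member's transition state is the exo one; the endo paths are not compared here.

The methoxy member's barrier stands at 9.4 kcal/mol and the methyl member's at 8.3 kcal/mol at M06-2X/def2-TZVP: the two lie 1.1 kcal/mol apart, and the methyl member has the lower barrier.

At ωB97M-V/def2-TZVP the calculation gives 9.6 kcal/mol for the methoxy member and 8.8 kcal/mol for the methyl member: the two lie 0.8 kcal/mol apart, too close to call.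

The change from M06-2X/def2-TZVP to ωB97M-V/def2-TZVP moves the methoxy member's barrier by +0.2 kcal/mol and the methyl member's by +0.5 kcal/mol; with its sign, as the methyl member's barrier less the methoxy member's, the gap reads -1.1 kcal/mol and then -0.8 kcal/mol: a move of 0.3 kcal/mol.

Taking the counted pairs of the class together, 3,577 pairs of 3,821 reactions, the median size of a barrier's move is 0.8 kcal/mol, that of a gap's move 0.2 kcal/mol; 0.3 kcal/mol or less holds for eight of ten gaps; of the 1,957 pairs whose gap is called at M06-2X/def2-TZVP, the order is kept at ωB97M-V/def2-TZVP by 1,832, turned round by none and too close to call for 125; this pair is among those counted.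

Should a further pair of this class come up, take the gap at M06-2X/def2-TZVP as the estimate of the gap at ωB97M-V/def2-TZVP, usually to within 0.3 kcal/mol; the barriers themselves move at least twice as far: 0.8 kcal/mol in the median against 0.2 kcal/mol; these numbers are on the change of level alone, not on how true either level is.

With 0.3 kcal/mol, the move of this pair's gap lies within the 0.3 kcal/mol that eight of ten keep; the pair's order, called at M06-2X/def2-TZVP, comes too close to call at ωB97M-V/def2-TZVP.

How often such an estimate holds was counted on some computed cases of the class; for further cases it may hold less often.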